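`O=[C:1]=[CH:8]F.Fc1cc(F)cc([CH:7]=[O:4])c1`

Both reactions start from the same aldehyde, `[O:4]=[CH:7]c1cc(F)cc(F)c1`, with its carbonyl carbon C7 and carbonyl oxygen O4 as the reacting atoms on that side, and its aryl ring with two fluorine atoms untouched. The other reactant in each case has a carbonyl carbon, C1, doubly bonded to C8. The product drawn for the fluoro member, `O=[C:1]1[O:4][C@@H:7](c2cc(F)cc(F)c2)[C@H:8]1F`, is a four-membered ring, and the product of the bromo member, `O=[C:1]1[O:4][C@H:7](c2cc(F)cc(F)c2)[C@@H:8]1Br`, has the same skeleton. In each reaction C8-C7 forms and C1-O4 forms, while C8-C1 drops to a single bond and C7-O4 drops to a single bond.

One thing differs: the group on C8. In `O=[C:1]=[CH:8]F` that group is fluorine, and in `O=[C:1]=[CH:8]Br` it is bromine. C8 gains a bond in this step, and the change therefore sits directly on a reacting atom. The other new bond starts at C1, the neighbour of C8. What does exchanging fluorine for bromine do to the height of the barrier? Does the new bond at C8 respond at the transition state, or the one at its neighbour, or both? And where does the step end in each case?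

Throughout, the level is ωB97M-V/def2-TZVP//B3LYP-D3(BJ)/def2-SVP in the gas phase and the energies are given in electronic energy, unless something else is named; a barrier is counted from the separated molecules. In the calculation, with fluorine exchanged for bromine on C8, from the fluoro member to the bromo member the barrier in electronic energy above the separated molecules at ωB97M-V/def2-TZVP//B3LYP-D3(BJ)/def2-SVP in the gas phase goes up by 7.3 kcal/mol, from 13.3 kcal/mol to 20.6 kcal/mol.

Now the transition state of each member, taken one bond at a time. Bond orders are Wiberg bond orders in the IAO basis, at B3LYP-D3(BJ)/def2-SVP. The group stands on C8. The bond to look at next is C8-C7, the one that C8 itself is forming. The computed geometries have C8-C7 at 2.45 Å and C1-O4 at 1.80 Å at the transition state of the fluoro member, and C8-C7 at 2.43 Å and C1-O4 at 1.72 Å at the transition state of the bromo member. At the bond on the changed carbon, the two members are about the same in the C8-C7 distance and the share of its change in bond order that C8-C7 has made, all at the transition state.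

Attention then passes to C1-O4, the bond at the neighbouring atom. What do the two members show there? In distance, C1-O4 at the transition state of the bromo member, 1.72 Å, is shorter than that bond at the transition state of the fluoro member, 1.80 Å. In bond order, the share of its change in bond order that C1-O4 has made at the transition state of the fluoro member, 39%, is smaller than that at the transition state of the bromo member, 47%. How do the two new bonds stand against each other within the bromo member? In that optimised structure, at the transition state of the bromo member, C1-O4 is further along than C8-C7. As for the position of the saddle point on the path, the transition state is early in both members.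

Where does each step end? Computed for the two sides of each reaction, the reaction energy in electronic energy between the separate, relaxed molecules of the two sides at ωB97M-V/def2-TZVP//B3LYP-D3(BJ)/def2-SVP in the gas phase for the bromo member, -33.4 kcal/mol, is higher than that for the fluoro member, -41.6 kcal/mol. Beside the barriers named so far stands a second pair: the barrier in electronic energy above the separated molecules at B3LYP-D3(BJ)/def2-SVP in the gas phase for the bromo member, 14.7 kcal/mol, is higher than that for the fluoro member, 8.1 kcal/mol.

Does the C1-O4 distance at the transition state go along with the barrier in this pair?

In this pair the lower barrier in electronic energy above the separated molecules at ωB97M-V/def2-TZVP//B3LYP-D3(BJ)/def2-SVP in the gas phase goes with the longer C1-O4 distance at the transition state.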